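The bonds that have to be made and broken carry their atom labels in the reaction `C=[CH:5][CH:4](N)[C:1](=C)[C:7](C)=[CH2:8]>>C=[C:1]=[C:7](C)[CH3:8].C=[C:5]=[CH:4]N`. The steps of one class all share one pattern of changing bonds between the same elements; in this step a carbon-hydrogen bond forms, a carbon-carbon bond breaks, a carbon-hydrogen bond breaks, two carbon-carbon single bonds become double bonds and a carbon-carbon double bond becomes a single bond; the members are steps that start from one molecule, taken from two public data sets and computed anew. In the steps of one class the same bonds change and the same ones share an atom; the members have at most 10 non-hydrogen atoms. C8-H5 is the one bond made; H5-C5 and C1-C4 are the two broken. The reactant `C=[CH:5][CH:4](N)[C:1](=C)[C:7](=[CH2:8])C` is a single open-chain molecule of nine non-hydrogen atoms. At its centre stands C4, a saturated carbon that bears one hydrogen and an amino group. On one side C4 is bonded to C5, a vinyl carbon that carries H5 and a double bond to a terminal methylene. On the other side it is bonded to C1, which has a terminal methylene of its own and a single bond to C7. C7 carries a methyl group and a double bond to the methylene carbon C8. C4-C5 rises to a double bond, C7-C1 rises to a double bond, and C8-C7 drops to a single bond. At the saddle point the reacting atoms form a ring of six atoms. The one molecule gives two separate allenes: `C=[C:1]=[C:7](C)[CH3:8]`, with C1 as its central carbon and C8 as a new methyl group, and `C=[C:5]=[CH:4]N`, with C5 as its central carbon. Counted from the minimum at the reactant end of the path: electronic energies, gas phase, geometries from B3LYP-D3(BJ)/def2-SVP throughout. This step's barrier is 67.4 kcal/mol at B3LYP/def2-SVP and 68.0 kcal/mol at B3LYP-D3(BJ)/def2-SVP: it moves by +0.6 kcal/mol. Eight of ten of the 50 steps of its class computed alike show a move between -1.5 kcal/mol and -0.2 kcal/mol, with a median of -1.0 kcal/mol: this step lies over the upper end of that span. To estimate the barrier at B3LYP-D3(BJ)/def2-SVP of a next step computed alike, take its barrier at B3LYP/def2-SVP, add the median of the class and keep 0.8 kcal/mol as allowance; eight of ten or more of the counted steps lay inside. If nothing is added, this step's barrier at B3LYP/def2-SVP is 0.6 kcal/mol off the one at B3LYP-D3(BJ)/def2-SVP; with the median added the sum reads 66.4 kcal/mol and misses by 1.6 kcal/mol: outside the allowance; here the barrier at B3LYP/def2-SVP taken as it is lies nearer than the sum. This step is one of the 50 steps counted. On the same geometries the more reliable ωB97M-V/def2-TZVP gives this step a barrier of 79.1 kcal/mol.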